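`C[N+:1](=[CH2:8])[N-:9]C(=O)c1ccccc1.FC(F)(F)[C:6]#[CH:5]>>C[N:1]1[CH2:8][C:6](C(F)(F)F)=[CH:5][N:9]1C(=O)c1ccccc1`

`C[N+:1](=[CH2:8])[N-:9]C(=O)c1ccccc1.C[C:6]#[CH:5]>>C[N:1]1[CH2:8][C:6](C)=[CH:5][N:9]1C(=O)c1ccccc1`

The two reactions drawn here belong to one class: read from left to right, each is a 1,3-dipolar cycloaddition of an azomethine imine to an alkyne.

The single change between the two structures is the group on C6 of the alkyne: a trifluoromethyl group in the trifluoromethyl member, a methyl group in the methyl member. The azomethine imine is the same molecule in both reactions. Its N1 carries a methyl group and a positive formal charge, is doubly bonded to the methylene carbon C8, and is singly bonded to N9. That second nitrogen carries a negative formal charge and a benzoyl group. The alkyne is terminal in both members: C5 bears a hydrogen atom and is triply bonded to C6. Two bonds form in each reaction, C8-C6 between the methylene end of the imine and the substituted alkyne carbon, and N9-C5 between the charged nitrogen and the terminal alkyne carbon. As drawn, C8-N1 drops to a single bond and C6-C5 drops to a double bond. The varied group is thus attached directly to a reacting atom, one that gains a bond. Each product holds a five-membered ring with two adjacent nitrogen atoms. Its ring runs N1, C8, C6, C5, N9, with a double bond between C6 and C5, and the formal charges of the imine are gone.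

For either member a barrier is the height above the separated molecules; gaps of 1.0 kcal/mol or less are left uncalled; both levels use one set of geometries, optimised at B3LYP-D3(BJ)/def2-SVP; the kind of energy and the medium stay the same throughout: electronic energy, in the gas phase.

The barriers at B3LYP-D3(BJ)/def2-SVP are 2.0 kcal/mol for the trifluoromethyl member and 10.0 kcal/mol for the methyl member, a gap of 8.0 kcal/mol with the trifluoromethyl member as the lower.

The trifluoromethyl member comes to a barrier of 5.4 kcal/mol at B3LYP-D3(BJ)/def2-TZVP, the methyl member to one of 13.0 kcal/mol, a gap of 7.6 kcal/mol with the trifluoromethyl member as the lower.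

The change from B3LYP-D3(BJ)/def2-SVP to B3LYP-D3(BJ)/def2-TZVP moves the trifluoromethyl member's barrier by +3.4 kcal/mol and the methyl member's by +3.0 kcal/mol; taken as the methyl member's barrier less the trifluoromethyl member's, the gap is +8.0 kcal/mol at B3LYP-D3(BJ)/def2-SVP and +7.6 kcal/mol at B3LYP-D3(BJ)/def2-TZVP, a move of 0.4 kcal/mol.

For the 150 pairs counted in this class, which 171 reactions make up, the sizes of the moves have these medians: 4.1 kcal/mol for a barrier, 0.2 kcal/mol for a gap; for eight of ten gaps the move is 0.7 kcal/mol or less; of the 104 pairs with a called gap at B3LYP-D3(BJ)/def2-SVP the order is the same at B3LYP-D3(BJ)/def2-TZVP for 94, the other way round for 1 and too close to call for 9; the class's count takes in this pair too.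

Turning to a further pair of the class, the gap at B3LYP-D3(BJ)/def2-SVP stands for the gap at B3LYP-D3(BJ)/def2-TZVP, give or take 0.7 kcal/mol in eight cases of ten; a single barrier is another matter: its median move, 4.1 kcal/mol, is at least twice the gap's, 0.2 kcal/mol; these numbers leave aside how near either level comes to the truth.

For this pair the gap's move is 0.4 kcal/mol: within the 0.7 kcal/mol that covers eight cases of ten; the order of the two holds, with the trifluoromethyl member the lower at B3LYP-D3(BJ)/def2-SVP as at B3LYP-D3(BJ)/def2-TZVP.

How often such an estimate holds was counted on some computed cases of the class; for further cases it may hold less often.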